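I start with what the forecaster could see. It saw the two structures, the bonds that change, the level and the medium. It saw no number of the calculation. I read the drawing first. Partner A is `[C-:1]#[O+:3]`, which bears C1 and O3, and partner B is `C/N=[C:2](/N)[N:8](C)O`, which bears C2 and N8.

In partner B, C2 bears an amino group, a nitrogen that is double-bonded to it and carries a methyl group, and N8. N8 bears a methyl group and a hydroxyl group. In the product, C1 stands between C2 and N8, and O3 sits on C1 as a carbonyl oxygen. So the carbon of partner A enters the bond between C2 and N8. C1-C2 forms. N8-C1 forms. N8-C2 breaks. That makes two bonds formed and one broken. C1-O3 is drawn triple in partner A and double in the product.

The forecaster pictured a tight three-centre event. It reasoned that carbon monoxide would be hard to insert without a metal. It thought the triple bond would be inert. It thought the three-centre geometry would force poor overlap. The forecaster judged the barrier from those two obstacles. It expected nitrogen attack to lead, with N8 donating into C1. It expected N8-C1 to be considerably more developed than C1-C2 at the transition state. The forecaster reasoned that making and breaking would both be substantially advanced and that neither would be complete. That should place the transition state centrally on the path.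

I turn to the calculation. Barriers are counted from the separated molecules; unless something else is named they are given in electronic energy, in the gas phase, at ωB97M-V/def2-TZVP//B3LYP-D3(BJ)/def2-SVP.

How high is the pass? In the calculation, with the saddle point and the minima on both sides kept as optimised at B3LYP-D3(BJ)/def2-SVP, the barrier in electronic energy above the separated molecules in the gas phase comes to 50.6 kcal/mol at B3LYP-D3(BJ)/def2-SVP, 61.2 kcal/mol at M06-2X/def2-TZVP and 62.1 kcal/mol at ωB97M-V/def2-TZVP. The blind forecast of 48.0 kcal/mol for the barrier in electronic energy above the separated molecules at ωB97M-V/def2-TZVP//B3LYP-D3(BJ)/def2-SVP in the gas phase lies 14.1 kcal/mol under the calculated value.

What do the two partners pay to reach that point? The electronic distortion energy of partner B at B3LYP-D3(BJ)/def2-SVP in the gas phase, 48.8 kcal/mol, is larger than that of partner A, 8.9 kcal/mol. Against that stands an electronic interaction energy of -7.0 kcal/mol between the two distorted partners at the transition state at B3LYP-D3(BJ)/def2-SVP in the gas phase.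

I commit to the geometry next. The saddle point carries a single imaginary frequency of 549i cm-1. Along the path the bonds change in one stage.

I take the carbon-carbon bond now. The optimised structure has a C1-C2 distance of 1.99 Å at the transition state. The forecast of 2.10 Å for C1-C2 is 0.11 Å longer than the calculated value and counts as a hit.

I move on to the new bond at N8. Here the saddle point shows an N8-C1 distance of 1.54 Å. The forecast of 1.60 Å for N8-C1 is 0.06 Å longer than the calculated value and counts as a hit.

Then the bond that breaks. It starts with an N8-C2 distance of 1.43 Å at the reactant end of the path. The saddle point has an N8-C2 distance of 1.87 Å at the transition state.

Lengths alone leave me short of an answer, so I add the electronic picture. The charges are IAO charges and the bond orders are of Wiberg's kind, in the IAO basis, at B3LYP-D3(BJ)/def2-SVP.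

How far has each bond come? The bond order of C1-C2 at the transition state, 0.34, is smaller than that of N8-C1, 0.88. Beside these I set N8-C2 with a bond order of 0.45 at the transition state and C1-O3 with a bond order of 1.80. C1-C2 stands at 37% of its change in bond order. N8-C1 stands at 68% of its change in bond order. N8-C2 stands at 56% of its change in bond order.

Charge moves as well. Partner A has taken up 0.38 e of charge at the transition state, and partner B has given up 0.38 e of charge at the transition state. On N8 I read a charge of -0.07 e on N8 at the reactant end of the path, and the saddle point has a charge of 0.07 e on N8 at the transition state.

One question remains: where on the path does the saddle point stand? The three forming and breaking bonds have made 54% of their change in bond order on average. The saddle point also has a synchronicity of 0.85 at the transition state. The blind forecast that the transition state would be central holds: the transition state is central.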